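Here is what we have on the board: `C1C[C:3](=[O+:8][O-:9])C1.CC(=O)CC[SH:5]>>CC(=O)CC[S:5][C:3]1([O:8][OH:9])CCC1`.

Two bonds have to be made, C3-S5 and O9-H5, and one has to be broken, S5-H5. Let us read the left side slowly. The carbonyl oxide `[O-:9][O+:8]=[C:3]1CCC1` has a four-membered carbon ring. C3 carries O8 by a double bond, O8 bears a formal positive charge, and the terminal O9 bears a formal negative one. The thiol `CC(=O)CC[SH:5]` carries H5 on S5, and its chain also holds a ketone group. On the right, in `CC(=O)CC[S:5][C:3]1([O:8][OH:9])CCC1`, C3 holds S5 as well as O8, O8 is bound to O9, and O9 holds the former H5. In the drawing, then, H5 passes from S5 to O9. C3-O8 drops to a single bond, and the formal charges on O8 and O9 are gone. The ring stays whole and the ketone group stays as it is.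

The step drawn here, read from left to right, is an addition of the S-H bond of a single thiol molecule across a carbonyl oxide, computed in the gas phase.

What we want now is a walk along the path, from the reactant end to the product end. It runs through the stretch of the path in which these bonds change. For the energies, unless something else is named, barriers are counted from the complex of the two partners and given in electronic energy, in the gas phase, at B3LYP-D3(BJ)/def2-SVP. For the bonds, by bond order is meant the Wiberg bond order in the IAO basis, by charge the IAO charge.

We begin the walk at the atoms S5, H5, O9 and C3, with the distances between them. The point at 25% of the stretch of the path in which the bonds change has an electronic energy at B3LYP-D3(BJ)/def2-SVP in the gas phase of 1.4 kcal/mol above the complex of the two partners, with 2.64 Å for C3-S5 (bond order 0.23), 1.64 Å for O9-H5 (0.18), 1.43 Å for S5-H5 (0.79).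

Where does the transition state lie? The transition state lies at 27% of the stretch of the path in which the bonds change.

How high does the path stand there? The calculation finds a 1.5 kcal/mol barrier in electronic energy above the complex of the two partners at B3LYP-D3(BJ)/def2-SVP in the gas phase. Beside it stands a 3.9 kcal/mol barrier in electronic energy above the complex of the two partners at ωB97M-V/def2-TZVP//B3LYP-D3(BJ)/def2-SVP in the gas phase.

How far have the bonds come at that point? The three forming and breaking bonds have made 20% of their change in bond order at the transition state, on average: by that measure (under 40% early, over 60% late) it is early; where it lies on the way, in per cent of the stretch, is another measure.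

And the transfer of H5: do O9-H5 and S5-H5 change one after the other, or as a pair? Along the path O9-H5 and S5-H5 change together. The path has a single stage.

Next we look again at C3-S5, and at H5 between S5 and O9. The point at 75% of the stretch of the path in which the bonds change has an electronic energy at B3LYP-D3(BJ)/def2-SVP in the gas phase of 20.3 kcal/mol below the complex of the two partners, with 2.18 Å for C3-S5 (bond order 0.78), 1.00 Å for O9-H5 (0.73), 2.06 Å for S5-H5 (0.16).

The point at 75% of that stretch is not the path's end: its energy stands 14.5 kcal/mol above the minimum at the product end of the path. The computed step has a reaction energy that comes to -34.8 kcal/mol in electronic energy between the minima at the two ends of the path at B3LYP-D3(BJ)/def2-SVP in the gas phase.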